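A: One bond to make and one to break in `CC(=O)O[C:2]1=[CH:1][CH:8]=[CH:5][C@@H:7]1[SiH3:6]>>CC(=O)O[C@@:2]1([SiH3:6])[CH:1]=[CH:8][CH:5]=[CH:7]1`: Si6-C2 forms and Si6-C7 breaks.

B: Where do those atoms sit in the starting ring?

A: The ring has five carbons, C2, C1, C8, C5 and C7 in that sequence, and C7 closes it by a bond to C2. C2 carries the acetoxy group and a double bond to C1, C8 is double-bonded to C5, and C7 is the one saturated ring carbon, with a hydrogen and the silyl group, whose silicon is Si6.

B: So C7 and C2 are neighbours?

A: Yes, they are directly bonded, and that link is a single bond on both sides of the arrow. The silyl group passes from one ring carbon to the next and arrives at the carbon that holds the acetoxy group.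

B: What happens to the double bonds?

A: C2 ends up with four single bonds, to oxygen, Si6, C1 and C7, so C2-C1 drops to a single bond. C7 keeps its hydrogen, and C7-C5 rises to a double bond.

B: And the middle of the ring?

A: C8-C5 drops to a single bond and C1-C8 rises to a double bond. The product `CC(=O)O[C:2]1([SiH3:6])[CH:1]=[CH:8][CH:5]=[CH:7]1` again has five ring carbons and two ring double bonds, and its saturated carbon is C2, bearing both the acetoxy group and the silyl group.

B: Does the hydrogen on C7 take part?

A: No bond to hydrogen stands among those that change, and the acetoxy group stays intact on C2.

B: How high is the pass between these two rings?

A: Each number in a solvent rests on single points at the gas-phase geometries, in electronic energy at B3LYP-D3(BJ)/def2-SVP, and is set against the gas phase; the barrier is counted from the minimum at the reactant end of the path; up to 0.5 kcal/mol counts as about the same.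

B: And for Si6 passing from C7 to C2?

A: For that passage the calculation gives a barrier of 16.1 kcal/mol in the gas phase. Acetonitrile lowers the barrier by 0.1 kcal/mol in the conductor-like model and lowers it by 0.2 kcal/mol in SMD: both count as about the same as in the gas phase.

B: Si6 is bonded to a ring carbon on both sides of the arrow.

A: Toluene lowers the barrier by 0.1 kcal/mol in the conductor-like model and leaves it unchanged to the tenth of a kcal/mol in SMD: both count as about the same as in the gas phase. Between the two solvents in the conductor-like model the barrier differs by 0.0 kcal/mol, which counts as about the same. Charges are IAO charges.

B: The labelled atoms are the ring carbons C1, C2, C5, C7 and C8 and the silicon Si6, where Si6-C2 forms, Si6-C7 breaks, C7-C5 rises to a double bond, C1-C8 rises to a double bond, C2-C1 drops to a single bond and C8-C5 drops to a single bond.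

A: Signs aside, the labelled atoms bear 0.18 e less charge at the transition state than at the reactant end of the path. Of every 100 steps computed alike whose labelled atoms bear over 0.10 e less charge, signs aside, at the transition state, acetonitrile in the conductor-like model lowers the barrier in 31, leaves it about the same in 35 and raises it in 34: this step is one of the 35 with about the same barrier; in SMD acetonitrile leaves this step's barrier about the same.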